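Both members share one skeleton, and the structures as drawn already say where they differ. The methyl member is `C[O:1][C:4](=[O:5])/[C:6](N)=[CH:9]\C` and the hydroxy member is `C[O:1][C:4](=[O:5])/[C:6](N)=[CH:9]\O`. In each, the methoxy oxygen O1 is bonded to the ester carbon C4, which carries the carbonyl oxygen O5 and is joined to C6. An amino group sits on C6 in both members. C6 is doubly bonded to C9, and C9 bears the group that varies. The step moves O1 across this chain: C9-O1 forms and C4-O1 breaks, giving `CO[C@H](C)C(N)=C=O` or `CO[C@H](O)C(N)=C=O`. The varied group stands directly on an atom that receives a new bond.

From the structures alone, the forecaster pictured a four-centre arrangement in which the carbon chain would carry a deficit of charge while O1 would carry an excess. The forecaster reasoned that the amino group on C6 would act alike in both members, so that any difference should come from the group on C9. It reasoned that an oxygen on C9 should donate strongly into the developing positive charge, whereas a methyl group would donate only weakly. The forecaster thought that the product with two oxygens on one carbon would gain some extra stabilisation as well. It also argued that the hydroxy hydrogen could reach toward O1 or O5 and should stabilise the oxygen that would be turning anionic. The forecaster judged the conjugation of the enol oxygen with the ester in the reactant to be of secondary weight. It expected the hydroxy member to have the clearly lower barrier.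

On conventions, unless something else is named, an energy here is an electronic energy at ωB97M-V/def2-TZVP on geometries from B3LYP-D3(BJ)/def2-SVP in the gas phase, and a barrier is counted from the minimum at the reactant end of the path. As to which member, the blind forecast that the hydroxy member would have the lower barrier holds: the barrier in electronic energy above the minimum at the reactant end of the path at ωB97M-V/def2-TZVP//B3LYP-D3(BJ)/def2-SVP in the gas phase for the methyl member, 71.1 kcal/mol, is higher than that for the hydroxy member, 61.1 kcal/mol. In the calculation, the barrier in electronic energy above the minimum at the reactant end of the path at ωB97M-V/def2-TZVP//B3LYP-D3(BJ)/def2-SVP in the gas phase of the hydroxy member lies 10.0 kcal/mol below that of the methyl member. For the size of the gap, the blind forecast of 5.0 kcal/mol for the gap by which the hydroxy member would lie below the other, both barriers taken in electronic energy above the minimum at the reactant end of the path at ωB97M-V/def2-TZVP//B3LYP-D3(BJ)/def2-SVP in the gas phase, came out 5.0 kcal/mol too small.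

The end of the step comes next: the reaction energy in electronic energy between the minima at the two ends of the path at ωB97M-V/def2-TZVP//B3LYP-D3(BJ)/def2-SVP in the gas phase for the methyl member, 31.1 kcal/mol, and that for the hydroxy member, 30.2 kcal/mol, are about the same.

The transition states are then taken bond by bond, and the bond orders are of Wiberg's kind, in the IAO basis, at B3LYP-D3(BJ)/def2-SVP. The varied group stands on C9. The bond to ask about at the outset is C9-O1, where the share of its change in bond order that C9-O1 has made at the transition state of the hydroxy member, 33%, is smaller than that at the transition state of the methyl member, 46%. For the bond that O1 gives up, the share of its change in bond order that C4-O1 has made at the transition state of the hydroxy member, 28%, is smaller than that at the transition state of the methyl member, 45%. Averaged over the two, the mean share of their change in bond order that the two forming and breaking bonds have made at the transition state of the methyl member, 45%, is larger than that at the transition state of the hydroxy member, 31%. Regarding position along the path, the transition state of the methyl member is central, while the transition state of the hydroxy member is early. On the evenness of the changes, the synchronicity at the transition state of the hydroxy member, 0.91, is smaller than that at the transition state of the methyl member, 0.98.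

How does the progress of C9-O1 at the transition state go with the barrier in this pair?

In this pair the lower barrier in electronic energy above the minimum at the reactant end of the path at ωB97M-V/def2-TZVP//B3LYP-D3(BJ)/def2-SVP in the gas phase goes with the smaller share of its change in bond order that C9-O1 has made at the transition state.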